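`CC(C)(C)[N+:2]([B-:8](F)(F)[CH2:7][CH:9]=[CH2:1])=[CH2:6]`

C1-C6 has to form and C7-B8 has to break: those are the two bonds on our board this morning. Let us write the step out as drawn, `CC(C)(C)[N+:2]([B-:8](F)(F)[CH2:7][CH:9]=[CH2:1])=[CH2:6]>>CC(C)(C)[N:2]([B:8](F)F)[CH2:6][CH2:1][CH:9]=[CH2:7]`. As drawn, from left to right, this step is a transfer of the allyl group from boron to the imine carbon within the adduct of an allylborane with an imine, over a ring of six, giving an aminoborane.

We read the left side atom by atom. B8 carries two fluorines, N2 and C7, and it bears the formal negative charge. N2 carries the tert-butyl group, B8 and C6, and it bears the formal positive charge, with a double bond to C6, the methylene end. C7 is a methylene joined to C9, and C9 is double-bonded to C1, the terminal carbon of the allyl group. Walking along the chain from C1, we pass C9, C7, B8 and N2 and arrive at C6, and C1 and C6 are the pair of atoms that the new bond joins.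

On the right side the allyl group has moved its point of attachment: C1 now holds C6, and C7 is the terminal alkene carbon. C9-C7 rises to a double bond, C1-C9 drops to a single bond, and N2-C6 drops to a single bond. B8 is left with two fluorines and N2. Neither formal charge remains.

Before any energy goes on the board, we agree on terms. For the energies, here the level is B3LYP-D3(BJ)/def2-SVP in the gas phase, energies are told in electronic energy and a barrier is measured from the minimum at the reactant end of the path, save where something else is named. The transition state computed for this step is a boat; the chair lies lower in energy. For the bonds, the bond orders are of Wiberg's kind, in the IAO basis.

Let us put a finger on C1 and C6, and on C7 and B8. How do these two pairs of atoms stand near the start of the path? 2% into the stretch of the path in which the bonds change, the electronic energy at B3LYP-D3(BJ)/def2-SVP in the gas phase stands at 3.8 kcal/mol above the minimum at the reactant end of the path; C1-C6 is 2.71 Å long (bond order 0.06), C7-B8 is 1.67 Å long (0.82).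

We stay with the same six atoms, C1, C9, C7, B8, N2 and C6. Where does the transition state lie? The transition state comes at 46% of the stretch of the path in which the bonds change. How high does it stand? The calculation gives a 13.9 kcal/mol barrier at B3LYP-D3(BJ)/def2-SVP in the gas phase, in electronic energy, above the minimum at the reactant end of the path. Beside it stands an 18.6 kcal/mol barrier at ωB97M-V/def2-TZVP//B3LYP-D3(BJ)/def2-SVP in the gas phase, in electronic energy, above the minimum at the reactant end of the path. How far have the bond changes come there? Judged by how far the bond changes have come at the transition state, 44% on average (under 40% early, over 60% late), the transition state is central; the per cent of the stretch says where it lies on the way, which is another measure. Along the path the bonds change in one stage.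

Now we go back to C1-C6 and C7-B8, this time on the product side of the transition state. What do these two bonds show there? 73% into the stretch of the path in which the bonds change, the electronic energy at B3LYP-D3(BJ)/def2-SVP in the gas phase stands at 1.5 kcal/mol above the minimum at the reactant end of the path; C1-C6 is 1.79 Å long (bond order 0.82), C7-B8 is 2.26 Å long (0.17). From the point at 73% of that stretch the energy has 23.0 kcal/mol yet to fall to the minimum at the product end of the path. The calculation finds a reaction energy of -21.5 kcal/mol at B3LYP-D3(BJ)/def2-SVP in the gas phase, in electronic energy, between the minima at the two ends of the path.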